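`Cl[C:7]([CH:9]=[C:5]=[O:8])=[O:4].FC(F)C[CH:2]=[O:10]>>FC(F)C[C@H:2]1[O:4][C:7](Cl)=[CH:9][C:5](=[O:8])[O:10]1`

`c1ccc([C:7]([CH:9]=[C:5]=[O:8])=[O:4])cc1.FC(F)C[CH:2]=[O:10]>>FC(F)C[C@@H:2]1[O:4][C:7](c2ccccc2)=[CH:9][C:5](=[O:8])[O:10]1`

The two reactions shown share their class: either one, taken from left to right as drawn, is a [4+2] cycloaddition of an alpha-oxoketene with a carbonyl compound to a 1,3-dioxin-4-one.

One thing separates the two drawings: the group on C7, a chlorine atom in the chloro member and a phenyl ring, joined through one of its carbons, in the phenyl member. Left-hand side first, two molecules each time. One is the alpha-oxoketene, `[O:8]=[C:5]=[CH:9][C:7](=[O:4])Cl` in the chloro member and `[O:8]=[C:5]=[CH:9][C:7](=[O:4])c1ccccc1` in the phenyl member. The other is the aldehyde `[O:10]=[CH:2]CC(F)F`, the same partner for both. The right-hand side is one molecule, `[O:8]=[C:5]1[CH:9]=[C:7](Cl)[O:4][C@H:2](CC(F)F)[O:10]1` in the chloro member and `[O:8]=[C:5]1[CH:9]=[C:7](c2ccccc2)[O:4][C@@H:2](CC(F)F)[O:10]1` in the phenyl member, built on a six-membered ring holding two oxygen atoms. That ring runs C2, O4, C7, C9, C5, O10 and closes back on C2.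

The bond changes are the same for both members. Two bonds form: O4-C2 and C5-O10. O4-C7 drops to a single bond, C2-O10 drops to a single bond and C9-C5 drops to a single bond, while C7-C9 rises to a double bond. No pair of atoms bonded on the left is parted on the right.

The changed group sits directly on an atom whose bonds change, C7, on both sides. On the left, C7 is the carbonyl carbon carrying O4 and C9. On the right, it is a ring carbon between O4 and C9.

Reaction energies are ranked with their signs, the more negative being the lower, and not ranked at 1.0 kcal/mol or less apart; the same structures, those optimised in the gas phase, are used in both media; either member's reaction energy is a difference between the separate, relaxed molecules of the two sides: right-hand side less left-hand side; the level B3LYP-D3(BJ)/def2-SVP and electronic energy are common to the four reaction energies.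

The chloro member has a reaction energy of -23.1 kcal/mol in the gas phase, the phenyl member one of -35.7 kcal/mol, so that the phenyl member lies 12.6 kcal/mol lower.

Taken in a conductor-like polarizable continuum model of acetonitrile, the reaction energy is -20.3 kcal/mol in the chloro member's case and -32.9 kcal/mol in the phenyl member's; the difference comes to 12.6 kcal/mol, and the lower value belongs to the phenyl member.

The difference, the phenyl member's reaction energy less the chloro member's, is what a formal exchange would cost or give: the phenyl member's reaction forwards together with the chloro member's backwards.

The chloro member's reaction energy shifts by +2.8 kcal/mol between the gas phase and the conductor-like model of acetonitrile; the phenyl member's shifts by +2.8 kcal/mol; the difference is -12.6 kcal/mol both times: unchanged to the tenth.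

For this class the count runs over 824 pairs, which draw on 468 reactions: one reaction energy shifts by 1.7 kcal/mol and a pair's difference by 0.5 kcal/mol (median sizes); in eight pairs out of ten the difference changes by 1.1 kcal/mol at most; of 551 pairs with a lower member in the gas phase, that member is still the lower in the conductor-like model of acetonitrile in 502, the other one in 1, and the call is too close in 48; this pair was itself counted.

Looking ahead to the next pair of this class, no correction is applied: the difference in the gas phase is taken over in the conductor-like model of acetonitrile, and eight times out of ten that misses by 1.1 kcal/mol or less; the ranking is kept in 502 of 551 ranked pairs; single reaction energies are shifted at least twice as much, 1.7 kcal/mol against 0.5 kcal/mol in the median; the 1.1 kcal/mol reflects how the differences scatter, not how accurate the continuum model is.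

The rule holds exactly here: the difference is the same to the tenth at both settings; and the phenyl member keeps the lower reaction energy from the gas phase to the conductor-like model of acetonitrile.

How often such an estimate holds was counted on some computed cases of the class; for further cases it may hold less often.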